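Which bonds have to be made and broken in `CCO[C:9](=[O:5])[C@H:1](C)[Si:2](C)(C)C>>CCO/[C:9]([O:5][Si:2](C)(C)C)=[CH:1]\C`, and what sits at the reacting atoms on each side? As drawn, from left to right, this step is a 1,3-shift of a silyl group from carbon to oxygen. Si2-O5 is the bond to be made and Si2-C1 the bond to be broken; in the same step C1-C9 rises to a double bond and C9-O5 drops to a single bond. The reactant `CCO[C:9](=[O:5])[C@H:1](C)[Si:2](C)(C)C` is an ethyl ester. Its carbon C1, joined to the carbonyl carbon C9, also bears one hydrogen, a methyl group and the trimethylsilyl group through Si2. These four different substituents make C1 a stereocentre, and the drawing fixes its configuration. In the reactant, C9 is double-bonded to O5 and single-bonded to the ethoxy oxygen, and Si2 bears three methyl groups and C1. The product `C/[CH:1]=[C:9](\OCC)[O:5][Si:2](C)(C)C` is a silyl ketene acetal. Here C9 bears the ethoxy oxygen and O5, and O5 links C9 to the trimethylsilyl group. C1 is an alkene carbon with one hydrogen and the methyl group, and the double bond as drawn places that methyl group on the same side as the ethoxy oxygen. The two levels differ in how the energy is computed, not in the structures: the geometries are those of B3LYP-D3(BJ)/def2-SVP; all energies are electronic energies in the gas phase; each reaction energy is taken between the reactant and the product, each at its lowest located minimum. The reaction energy of this step is 1.9 kcal/mol at M06-2X/def2-TZVP, 4.8 kcal/mol at ωB97M-V/def2-TZVP; that is a shift of +2.9 kcal/mol. For this class (203 counted steps), the shift has a median of +2.9 kcal/mol, eight of ten from +2.5 kcal/mol to +3.4 kcal/mol; among those counted, this step lies inside that span. Given a further step of the class, its reaction energy at M06-2X/def2-TZVP plus 2.9 kcal/mol stands for the one at ωB97M-V/def2-TZVP, allowing 0.5 kcal/mol, as far as that span reaches from the median; that margin is on the change of level alone. On this step 1.9 kcal/mol plus 2.9 kcal/mol gives 4.8 kcal/mol, which is the value computed at ωB97M-V/def2-TZVP to the tenth.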